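`OC[CH2:4][NH:9][CH:7]=[O:8]`

Student: If I swap the hydroxymethyl group on C4 for an ethyl group, what happens to the barrier of this formamide rearrangement?

Tutor: Start with what the two reactions share. In both, a formamide carries its chain on nitrogen through the methylene carbon C4, and in both that carbon moves from N9 to O8. Written out, the hydroxymethyl member is `OC[CH2:4][NH:9][CH:7]=[O:8]>>[H]/[N:9]=[CH:7]/[O:8][CH2:4]CO`, and the ethyl member is `CC[CH2:4][NH:9][CH:7]=[O:8]>>[H]/[N:9]=[CH:7]/[O:8][CH2:4]CC`. The bond C4-N9 breaks and the bond C4-O8 forms. The formyl carbon C7 sits between N9 and O8, and the drawn structures show N9-C7 as it rises to a double bond while C7-O8 drops to a single bond. The reacting atoms C4, N9, C7 and O8 form a ring of four atoms at the transition state in either case.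

Now the one change. The varied group stands directly on C4, the atom that gives up one bond and takes on another. How high is each barrier? How far has each of the two bonds at C4 come at the saddle point? What charge sits on the migrating carbon and on its two partners? Where does the step end in energy?

A word on conventions before any energy: what follows is electronic energy at ωB97M-V/def2-TZVP on geometries from B3LYP-D3(BJ)/def2-SVP in the gas phase wherever nothing else is named, with each barrier counted from the minimum at the reactant end of the path. On the barrier, the calculation finds that from the hydroxymethyl member to the ethyl member the barrier in electronic energy above the minimum at the reactant end of the path at ωB97M-V/def2-TZVP//B3LYP-D3(BJ)/def2-SVP in the gas phase goes up by 1.8 kcal/mol, from 70.4 kcal/mol to 72.2 kcal/mol.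

Next, the transition states, one member at a time. For the terms used from now on, by bond order is meant the Wiberg bond order in the IAO basis, by charge the IAO charge, at B3LYP-D3(BJ)/def2-SVP. The bonds to ask about are C4-N9 and C4-O8. In the optimised saddle point, at the transition state of the hydroxymethyl member, C4-N9 is further along than C4-O8. Turning to the other chain, C4-N9 is further along than C4-O8 at the transition state of the ethyl member. As for the place of the saddle point along the path, the transition state is central in both members.

Set side by side, the two members are about the same in the share of its change in bond order that C4-O8 has made, the share of its change in bond order that C4-N9 has made, the charge on C4, the charge on N9 and the charge on O8, all at the transition state.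

That leaves the far end of the step, the products `[H]/N=C/OCCO` and `[H]/N=C/OCCC`. According to the computed end points, the reaction energy in electronic energy between the minima at the two ends of the path at ωB97M-V/def2-TZVP//B3LYP-D3(BJ)/def2-SVP in the gas phase for the hydroxymethyl member, 17.6 kcal/mol, and that for the ethyl member, 16.8 kcal/mol, are about the same.

Finally, the climb as the geometry's own method sees it. The hydroxymethyl member has a 70.2 kcal/mol barrier in electronic energy above the minimum at the reactant end of the path at B3LYP-D3(BJ)/def2-SVP in the gas phase for the hydroxymethyl member. The ethyl member has a 70.8 kcal/mol barrier in electronic energy above the minimum at the reactant end of the path at B3LYP-D3(BJ)/def2-SVP in the gas phase for the ethyl member.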